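`CC[C:7]#[N+:4][CH2-:3].COC[CH:1]=[CH2:9]`

Two new bonds have to be made here, C7-C9 and C3-C1, and both link the same pair of molecules. One molecule is `CC[C:7]#[N+:4][CH2-:3]`, in which the methylene end C3 carries the formal negative charge, N4 the positive one, and C7 holds the ethyl group. The other is the allyl methyl ether `COC[CH:1]=[CH2:9]`, with the methoxymethyl group on C1 and a plain methylene end at C9. As drawn, C9-C1 drops to a single bond, and the triple bond between C7 and N4 becomes a double bond. In the one molecule C7, N4 and C3 stand joined in a row, and in the other C1 is joined to C9. The two new bonds close a ring. The product `CC[C:7]1=[N:4][CH2:3][C@@H:1](COC)[CH2:9]1` has a five-membered ring, with the methoxymethyl group on the ring carbon next to C3.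

For anyone planning such a ring closure, the questions are practical ones. How high is the hill between the two free molecules and the saddle point? How much energy comes out once the ring is closed? And how far does each answer depend on the level that is named with it?

A word on conventions comes before any energy: what follows is electronic energy at B3LYP-D3(BJ)/def2-SVP in the gas phase wherever nothing else is named, with each barrier counted from the separated molecules. The saddle point and the minima on both sides were optimised there, and the other levels are single points on those structures.

At the geometry's own level the calculation finds a barrier in electronic energy above the separated molecules at B3LYP-D3(BJ)/def2-SVP in the gas phase that comes to 2.5 kcal/mol. The closed ring comes with a -73.4 kcal/mol reaction energy in electronic energy between the separate, relaxed molecules of the two sides at B3LYP-D3(BJ)/def2-SVP in the gas phase.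

Next comes the related level with the other basis set. The same step now has a barrier in electronic energy above the separated molecules at B3LYP/6-31G(d)//B3LYP-D3(BJ)/def2-SVP in the gas phase that comes to 8.0 kcal/mol. As for the difference, going from B3LYP-D3(BJ)/def2-SVP to B3LYP/6-31G(d)//B3LYP-D3(BJ)/def2-SVP, in electronic energy in the gas phase, raises the barrier, counted from the separated molecules, by 5.5 kcal/mol. For the ring closure as a whole this level gives a -69.9 kcal/mol reaction energy in electronic energy between the separate, relaxed molecules of the two sides at B3LYP/6-31G(d)//B3LYP-D3(BJ)/def2-SVP in the gas phase.

The third level is of a different family. Here the computed result is a barrier in electronic energy above the separated molecules at ωB97M-V/def2-TZVP//B3LYP-D3(BJ)/def2-SVP in the gas phase that comes to 6.0 kcal/mol. Ring formation is assigned a -79.4 kcal/mol reaction energy in electronic energy between the separate, relaxed molecules of the two sides at ωB97M-V/def2-TZVP//B3LYP-D3(BJ)/def2-SVP in the gas phase. Set against the geometry's own level, going from B3LYP-D3(BJ)/def2-SVP to ωB97M-V/def2-TZVP//B3LYP-D3(BJ)/def2-SVP, in electronic energy in the gas phase, raises the barrier, counted from the separated molecules, by 3.5 kcal/mol.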